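I start with the drawing: `CC/[CH:7]=[CH:4]/[CH:6]=[CH2:9].C[C:5](C(=O)C(F)(F)F)=[CH2:3]>>CC[C@H:7]1[CH:4]=[CH:6][CH2:9][CH2:3][C@@:5]1(C)C(=O)C(F)(F)F`. C7 carries an ethyl group, and C9 at the other end of the chain is a methylene end. C5 carries a methyl group and the trifluoroacetyl group, and C3 is a methylene end. As drawn, from left to right, this step is a Diels-Alder reaction. Two bonds form, C9-C3 and C7-C5. C6-C4 rises to a double bond. C9-C6, C4-C7 and C3-C5 each drop to a single bond. The reacting atoms form a ring of six atoms at the transition state, in its endo form, with the carbonyl of the trifluoroacetyl group s-cis to the C3-C5 double bond.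

I have one saddle point. How high is it? Which kind of energy do I quote, and from which starting point do I count? I fix my convention now. Here the level is ωB97M-V/def2-TZVP//B3LYP-D3(BJ)/def2-SVP in the gas phase, energies are told in electronic energy and a barrier is measured from the separated molecules, save where something else is named.

I begin with a barrier of 14.9 kcal/mol above the separated molecules, in electronic energy at ωB97M-V/def2-TZVP//B3LYP-D3(BJ)/def2-SVP in the gas phase. Zero-point energy comes next, and I write down a barrier of 16.7 kcal/mol above the separated molecules, in electronic energy with zero-point energy at ωB97M-V/def2-TZVP//B3LYP-D3(BJ)/def2-SVP in the gas phase. The enthalpy of activation is the enthalpy of the transition state minus the enthalpy of the starting species. For this step I note a barrier of 16.0 kcal/mol above the separated molecules, in enthalpy at ωB97M-V/def2-TZVP//B3LYP-D3(BJ)/def2-SVP in the gas phase. I move on to free energy and write a barrier of 30.2 kcal/mol above the separated molecules, in free energy (harmonic, 1 atm) at ωB97M-V/def2-TZVP//B3LYP-D3(BJ)/def2-SVP in the gas phase. The low modes come next, and I note a barrier of 30.9 kcal/mol above the separated molecules, in free energy (low modes after Grimme, 1 atm) at ωB97M-V/def2-TZVP//B3LYP-D3(BJ)/def2-SVP in the gas phase. Now I change the standard state. I keep the harmonic treatment and write a barrier of 28.3 kcal/mol above the separated molecules, in free energy (harmonic, 1 M) at ωB97M-V/def2-TZVP//B3LYP-D3(BJ)/def2-SVP in the gas phase. I return to the low-mode treatment and write a barrier of 29.1 kcal/mol above the separated molecules, in free energy (low modes after Grimme, 1 M) at ωB97M-V/def2-TZVP//B3LYP-D3(BJ)/def2-SVP in the gas phase.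

Where does the count begin? Up to now it began at the separated molecules. The two partners also form a complex, and I move the zero there. That gives a barrier of 16.0 kcal/mol above the complex of the two partners, in electronic energy at ωB97M-V/def2-TZVP//B3LYP-D3(BJ)/def2-SVP in the gas phase. The same zero carries a barrier of 19.8 kcal/mol above the complex of the two partners, in free energy (harmonic, 1 atm) at ωB97M-V/def2-TZVP//B3LYP-D3(BJ)/def2-SVP in the gas phase. How far apart do the two zeros lie? Counted from the complex of the two partners the barrier in electronic energy at B3LYP-D3(BJ)/def2-SVP in the gas phase is 3.2 kcal/mol higher than counted from the separated molecules. The depth of the complex is no sharp number here: in a double-zeta basis close partners borrow each other's basis functions, and that lowers both the complex and the transition state by a few kcal/mol against the separated molecules.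

Where does the step lead? The path ends at `CC[C@H]1C=CCC[C@@]1(C)C(=O)C(F)(F)F`. I record a -34.4 kcal/mol reaction energy between the minima at the two ends of the path, in electronic energy at B3LYP-D3(BJ)/def2-SVP in the gas phase. I also record a -38.4 kcal/mol reaction energy between the minima at the two ends of the path, in electronic energy at ωB97M-V/def2-TZVP//B3LYP-D3(BJ)/def2-SVP in the gas phase.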